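Notes to self on this step. Start at the reactant end of the path, with every bond still as drawn: `CC(C)/[CH:8]=[S+:7]/[O-:6].C[C:2](C)=[CH:1]C(F)F>>CC(C)[C@@H:8]1[S:7][O:6][C@H:1](C(F)F)[C:2]1(C)C`. The step drawn here, read from left to right, is a 1,3-dipolar cycloaddition of a sulfine (a thiocarbonyl oxide) to an alkene.

Take the left-hand molecule, `CC(C)/[CH:8]=[S+:7]/[O-:6]`. Its reacting atoms make a chain of three: C8, S7, O6. C8 is double-bonded to S7, and S7 carries O6 through a single bond. As drawn, the formal plus charge sits on S7 and the formal minus charge on O6. C8 bears one hydrogen and an isopropyl group, and the branching carbon of that group is bonded straight to C8.

The other molecule, `C[C:2](C)=[CH:1]C(F)F`, is the alkene, with its double bond between C2 and C1. C2 carries two methyl groups and no hydrogen. C1 carries one hydrogen and a difluoromethyl group. The two fluorine atoms therefore stand on the carbon next to C1, one bond out from the reacting atom.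

Now the bonds. Two bonds form, and they tie the ends of the three-atom chain to the ends of the alkene. C8-C2 is a new bond, joining the carbon with the isopropyl group to the carbon with the two methyl groups. O6-C1 is a new bond, joining the oxygen to the carbon with the difluoromethyl group. C8-S7 drops to a single bond. C2-C1 drops to a single bond. S7-O6 is drawn single on both sides of the arrow, and the formal charges on S7 and O6 are gone in the drawn product. Nothing comes off, so all the atoms of both molecules end up in one molecule.

That product, `CC(C)[C@@H:8]1[S:7][O:6][C@H:1](C(F)F)[C:2]1(C)C`, is a neutral five-membered ring, read round as C8, S7, O6, C1, C2 and back to C8. Sulfur and oxygen are neighbours in it. Three adjacent ring carbons carry the groups brought in: the isopropyl group on C8, the two methyl groups on C2 and the difluoromethyl group on C1. C8 and C1 each keep their hydrogen and are drawn as stereocentres.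

Between the two ends lies the saddle point, where the reacting atoms C8, S7, O6, C1 and C2 form a ring of five atoms, and its shape is endo. The two forming bonds to watch there are C8-C2 and O6-C1.

A bond's progress is the share made of its change in Wiberg bond order from end to end of the path; the energies, electronic, in the gas phase, at B3LYP-D3(BJ)/def2-SVP, count from the complex of the two partners. This step's barrier is 17.5 kcal/mol and its reaction energy -30.8 kcal/mol. The saddle point in numbers: C8-C2 2.24 Å (bond order 0.38) and O6-C1 2.09 Å (bond order 0.34). 37%: so far, on the mean, the two forming bonds have come at the saddle point; over 299 steps of the class, computed alike, the median is 37%, and the middle eight tenths run from 33% to 39%: this step lies inside that span. These steps split at their median reaction energy, -30.6 kcal/mol: the more downhill half has its saddle points at a median of 36%, the other half at 38%: in this class the bonds have come less far at the saddle points of the more downhill steps; this step is of the more downhill half. Over 87 classes computed alike the classes' saddle points lie at a median of 27% in the most downhill third of the classes, by their median reaction energies (-107.9 kcal/mol to -31.5 kcal/mol), of 39% in the middle third and of 51% in the third at the uphill end (-9.5 kcal/mol to +39.7 kcal/mol); this step's class, at -30.6 kcal/mol, stands in the middle third; for related steps textbooks know this direction, the more downhill the earlier the saddle point, as the Hammond postulate. The def2-SVP basis is too small for the bonds of oxidised sulfur. On the same geometries the more reliable ωB97M-V/def2-TZVP gives this step a barrier of 26.8 kcal/mol and a reaction energy of -24.6 kcal/mol. At ωB97M-V/def2-TZVP the median reaction energy for this step's class would be about -27 kcal/mol in place of -30.6 kcal/mol.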